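`C=[C:2]1[O:6][C:5](=O)[C@:4]1(C)c1cccnc1>>C=[C:2]=[O:6].C[C:4](c1cccnc1)=[C:5]=O`

`C=[C:2]1[O:6][C:5](=O)[C@:4]1(C)c1ccccn1>>C=[C:2]=[O:6].C[C:4](c1ccccn1)=[C:5]=O`

The pair shown is made of two reactions of a single class: each time, from left to right as drawn, a [2+2] cycloreversion of a 4-alkylidene beta-lactone to two ketenes.

Both reactions have one molecule on the left-hand side and two ketenes on the right-hand side. Each left-hand molecule is built on a four-membered ring of three carbons and one oxygen. Around that ring, C2 carries the exocyclic methylene group and is bonded to O6, O6 to the carbonyl carbon C5, C5 to C4, and C4 back to C2. C4 bears a methyl group and the pyridyl group. On the right-hand side, one ketene is `C=[C:2]=[O:6]`, the same molecule for both members, and it holds C2 and O6. The other holds C4 and C5: it is `C[C:4](=[C:5]=O)c1cccnc1` in the 3-pyridyl member and `C[C:4](=[C:5]=O)c1ccccn1` in the 2-pyridyl member. The bonds C4-C2 and C5-O6 are lost, and the ring with them. C4-C5 rises to a double bond, and O6-C2 rises to a double bond. The one group changed is the pyridyl group, which sits directly on C4 on both sides. In the 2-pyridyl member, the ring nitrogen is next to the ring carbon bonded to C4. In the 3-pyridyl member, one ring carbon lies between that carbon and the nitrogen.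

At neither level is a structure relaxed again: reactants and products stand as optimised at B3LYP-D3(BJ)/def2-SVP; a reaction energy is, for both members, the difference between the separate, relaxed molecules of the two sides, left-hand side subtracted from right-hand side; lower means more negative or less positive, and a lower member is named only where the two differ by more than 1.0 kcal/mol; the four reaction energies are electronic energies, computed for the gas phase.

For the reaction energy at B3LYP-D3(BJ)/def2-SVP the calculation returns 25.9 kcal/mol for the 3-pyridyl member and 24.7 kcal/mol for the 2-pyridyl member; the 2-pyridyl member's reaction energy is the lower of the two, by 1.2 kcal/mol.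

At ωB97M-V/def2-TZVP the 3-pyridyl member shows a reaction energy of 27.4 kcal/mol, the 2-pyridyl member one of 26.1 kcal/mol: the 2-pyridyl member is lower in reaction energy by 1.3 kcal/mol.

The difference, the 2-pyridyl member's reaction energy less the 3-pyridyl member's, is itself a reaction energy: that of a formal exchange, the 2-pyridyl member's reaction run forwards and the 3-pyridyl member's run backwards.

The shifts from B3LYP-D3(BJ)/def2-SVP to ωB97M-V/def2-TZVP are +1.5 kcal/mol (the 3-pyridyl member) and +1.4 kcal/mol (the 2-pyridyl member); the difference was -1.2 kcal/mol and becomes -1.3 kcal/mol: a change of 0.1 kcal/mol.

For 40 counted pairs from 41 reactions of the class, this change of level shifts a reaction energy by 0.3 kcal/mol and the difference within a pair by 0.3 kcal/mol, median sizes; in eight pairs out of ten the difference changes by at most 0.6 kcal/mol; a lower member is named at B3LYP-D3(BJ)/def2-SVP in 34 pairs; at ωB97M-V/def2-TZVP that member stays lower in 33, gives way in none, and the call is too close in 1; this pair was itself counted for the class.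

Looking ahead to the next pair of this class, the difference at B3LYP-D3(BJ)/def2-SVP serves as the estimate at ωB97M-V/def2-TZVP, to within 0.6 kcal/mol eight times out of ten; the lower member stays the lower in 33 of 34 pairs that can be ranked; in this class one reaction energy alone shifts no more than a difference changes: 0.3 kcal/mol against 0.3 kcal/mol in the median; the counts compare one setting with the other and give no verdict on either level.

The rule, applied to this pair, misses by 0.1 kcal/mol, within the 0.6 kcal/mol allowed; and the 2-pyridyl member keeps the lower reaction energy from B3LYP-D3(BJ)/def2-SVP to ωB97M-V/def2-TZVP.

How often such an estimate holds was counted on some computed cases of the class; for further cases it may hold less often.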